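`CC[C@]1(C(=O)OC)C[C@@H:3]2[CH:6]=[N:8][C@H:4]1[N:1]=[N:7]2>>CC[C@]1(C(=O)OC)C[CH:3]=[CH:6][N:8]=[CH:4]1.[N:7]#[N:1]`

`COC(=O)[C@]1(SC)C[C@H:3]2[CH:6]=[N:8][C@@H:4]1[N:1]=[N:7]2>>COC(=O)[C@]1(SC)C[CH:3]=[CH:6][N:8]=[CH:4]1.[N:7]#[N:1]`

The two reactions shown share their class: either one, taken from left to right as drawn, is a retro-Diels-Alder loss of dinitrogen from the bridged adduct of an azine and an alkene or allene.

One group separates the two structures: the ethyl member has an ethyl group on a ring carbon that in the methylthio member bears a methylthio group, attached through sulfur. On each left-hand side stands one bicyclic molecule in which three two-atom bridges join the bridgehead atoms C3 and C4: C6 with N8, N1 with N7, and a methylene with the carbon that bears the changed group and the methyl ester. On each right-hand side stand two molecules: a six-membered ring with N8 as its one nitrogen, and dinitrogen made of N1 and N7. The same bonds change in both members. C3-N7 breaks and N1-C4 breaks. C3-C6 rises to a double bond, C4-N8 rises to a double bond, and N8-C6 drops to a single bond. N7-N1, double on the left, is triple on the right. The changed group stands on no labelled atom. On both sides its carbon is bonded directly to C4, which puts the group next to an atom whose bonds change, and a methylene separates that carbon from C3.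

Either member's reaction energy is a difference between the separate, relaxed molecules of the two sides: right-hand side less left-hand side; structures are not part of the comparison: reactants and products are the gas-phase ones in both media; the four reaction energies are electronic energies, computed at B3LYP-D3(BJ)/def2-SVP; two reaction energies within 1.0 kcal/mol of each other are too close to call; otherwise the more negative one is named as the lower. The reaction energies in the gas phase are -29.7 kcal/mol (the ethyl member) and -32.2 kcal/mol (the methylthio member), so that the methylthio member lies 2.5 kcal/mol lower. Taken in a conductor-like polarizable continuum model of toluene, the reaction energy is -28.5 kcal/mol in the ethyl member's case and -30.9 kcal/mol in the methylthio member's: a difference of 2.4 kcal/mol, and the methylthio member lies lower. Run the methylthio member's reaction forwards and the ethyl member's backwards, on paper: the energy of that exchange is the methylthio member's reaction energy less the ethyl member's. Putting the conductor-like model of toluene in place of the gas phase shifts the ethyl member's reaction energy by +1.2 kcal/mol and the methylthio member's by +1.3 kcal/mol: the difference goes from -2.5 kcal/mol to -2.4 kcal/mol, a change of 0.1 kcal/mol. Within the class (416 counted pairs from 385 reactions), one reaction energy shifts by 1.3 kcal/mol and a pair's difference by 0.2 kcal/mol (median sizes); in eight pairs out of ten the difference changes by 0.4 kcal/mol at most; 191 pairs can be ranked in the gas phase, and in the conductor-like model of toluene the ranking is unchanged in 179, reversed in none and lost, as too close, in 12; the pairs counted for the class include this pair. In the case of one more pair from this class, the difference in the conductor-like model of toluene can be put equal to the one in the gas phase, a rule that is off by 0.4 kcal/mol or less eight times out of ten; the ranking is kept in 179 of 191 ranked pairs; one reaction energy alone shifts by 1.3 kcal/mol in the median, at least double the 0.2 kcal/mol of a difference; the counts compare one setting with the other and give no verdict on the continuum model. For this pair the rule is off by 0.1 kcal/mol, a miss within the 0.4 kcal/mol that covers eight pairs in ten; in the gas phase as in the conductor-like model of toluene, the lower reaction energy belongs to the methylthio member.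

How often such an estimate holds was counted on some computed cases of the class; for further cases it may hold less often.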